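In `CC(C)(OC(F)(F)F)[C:9]#[CH:7].C[B:2](C)[Cl:6]>>CC(C)(OC(F)(F)F)/[C:9](=[CH:7]/[B:2](C)C)[Cl:6]` two bonds have to form, C7-B2 and C9-Cl6, and one has to break, B2-Cl6. C7-C9, a triple bond as drawn, stands as a double bond in the product. The step drawn here, read from left to right, is a haloboration of an alkyne, boron and the halogen adding to one side over four centres. Partner A is `[CH:7]#[C:9]C(C)(C)OC(F)(F)F`, which bears C7 and C9, and partner B is `C[B:2](C)[Cl:6]`, which bears B2 and Cl6.

What sits around the reacting atoms? C7 carries one hydrogen. C9 carries a carbon with two methyl groups and an oxygen, and that oxygen bears the trifluoromethyl group. B2 carries two methyl groups beside Cl6. So boron ends up on the alkyne carbon with the hydrogen, and chlorine on the alkyne carbon next to the substituted carbon.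

All four reacting atoms have to come within reach of one another. What does the structure at the saddle point look like? The optimised transition state has a single imaginary frequency of 272i cm-1, and its geometry shows 1.72 Å for C7-B2 and 2.53 Å for C9-Cl6 and 2.01 Å for B2-Cl6 at the transition state. Chlorine sits on boron with a B2-Cl6 distance of 1.80 Å at the reactant end of the path. The new bonds settle into a C7-B2 distance of 1.56 Å at the product end of the path and a C9-Cl6 distance of 1.76 Å.

Charges are IAO charges and bond orders are Wiberg bond orders in the IAO basis. How far has each bond come at the saddle point? C7-B2 stands at 59% of its change in bond order at the transition state, B2-Cl6 stands at 38% of its change in bond order, and C9-Cl6 stands at 18% of its change in bond order. At the transition state, C7-B2 is further along than B2-Cl6, and at the transition state, B2-Cl6 is further along than C9-Cl6.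

Where does the saddle point lie between the two ends? On average the three forming and breaking bonds stand at 39% of their change in bond order at the transition state, and this is an early transition state.

Which bond carries the motion across the saddle point? C9-Cl6 makes up 60% of the stretching of the three forming and breaking bonds in the imaginary mode, and C7-B2 makes up 20% of the stretching of the three forming and breaking bonds in the imaginary mode.

Which partner gives electrons to the other? Partner A has given up 0.30 e of charge at the transition state, and partner B has taken up 0.30 e of charge at the transition state.

Now the energies. Unless something else is named, an energy here is an enthalpy at B3LYP-D3(BJ)/def2-SVP in the gas phase and a barrier is counted from the complex of the two partners. How do the frontier orbitals of the two molecules stand? The gap from the HOMO of partner B to the LUMO of partner A, 8.1 eV, is larger than the gap from the HOMO of partner A to the LUMO of partner B, 7.1 eV. What does it cost to bend each partner into shape? The electronic distortion energy of partner B at B3LYP-D3(BJ)/def2-SVP in the gas phase, 26.2 kcal/mol, is larger than that of partner A, 16.7 kcal/mol. Against that cost stands an electronic interaction energy of -29.9 kcal/mol between the two distorted partners at the transition state at B3LYP-D3(BJ)/def2-SVP in the gas phase.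

How high is the climb from the complex? The calculation gives a barrier that comes to 18.4 kcal/mol in enthalpy above the complex of the two partners at B3LYP-D3(BJ)/def2-SVP in the gas phase. And where does the step end? It closes with a reaction energy of -10.5 kcal/mol in enthalpy between the minima at the two ends of the path at B3LYP-D3(BJ)/def2-SVP in the gas phase.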